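Which bonds are made and which are lost across the step `O=[N+]([O-])c1cccc(-c2cc[c:3](-[c:4]3[n:2][o:8][c:9](=O)[o:6]3)cn2)c1>>O=[C:9]=[O:8].O=[N+]([O-])c1cccc(-c2cc[c:3]([N:2]=[C:4]=[O:6])cn2)c1`, and what does each molecule on its two sides contain?

The step drawn here, read from left to right, is a loss of carbon dioxide from a dioxazolone to an isocyanate (the Lossen type).

C4 bears the pyridine ring through C3, and its ring neighbours are N2 and O6. C9 carries a carbonyl oxygen that has no label, and its ring neighbours are O8 and O6. O8 is bonded to N2. C3 is a pyridine carbon with a ring carbon on each side, each of these bearing one hydrogen, and one of the two stands next to the pyridine nitrogen.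

The reactant is a single molecule of three rings: a five-membered dioxazolone, a pyridine and a nitrophenyl ring. The nitrophenyl group stands on the pyridine carbon para to C3, and its nitro group is meta to the bond between the two six-membered rings.

The product side holds two molecules. One is carbon dioxide, built from C9, O8 and the carbonyl oxygen of C9. The other is the isocyanate, in which C3 carries the chain N2, C4, O6.

C3 leaves its partner C4 and passes to N2: C3-C4 breaks and C3-N2 forms. N2-O8 breaks and C9-O6 breaks, which opens the dioxazolone at two places. C4-O6 rises to a double bond, and O8-C9 rises to a double bond. C4 ends with N2 and O6 as its only neighbours.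

One set of geometries, optimised at B3LYP-D3(BJ)/def2-SVP, serves both levels; each reaction energy is taken between the separate, relaxed molecules of the two sides; all energies are electronic energies in the gas phase.

For this step the calculation gives a reaction energy of -42.2 kcal/mol at B3LYP-D3(BJ)/def2-SVP and of -38.9 kcal/mol at ωB97M-V/def2-TZVP; that is a shift of +3.3 kcal/mol.

Over 256 counted steps of this class, the median shift is +3.1 kcal/mol, with eight of ten between +2.8 kcal/mol and +3.5 kcal/mol; this step, one of those counted, lies inside that span.

As to a further step of the class, its reaction energy at B3LYP-D3(BJ)/def2-SVP plus 3.1 kcal/mol stands for the one at ωB97M-V/def2-TZVP, give or take 0.4 kcal/mol, that span's farthest reach from its median; the margin is on the shift between the two levels alone, not on how accurate either level is.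

Applied to this step, the rule turns -42.2 kcal/mol into -39.1 kcal/mol (plus 3.1 kcal/mol), against -38.9 kcal/mol at ωB97M-V/def2-TZVP; 0.2 kcal/mol apart, inside the margin.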